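Looking at `[H]/[N:5]=[C:8](/[CH:4]=[C:6](/C)[NH2:1])[CH2:10]C`, the forecaster thought at once of a ring of six atoms, H1, N1, C6, C4, C8 and C10, around which the electrons would shift in one motion. Let us draw what the structures themselves tell us. The amino hydrogen H1 sits on N1, and the ethyl group hangs on C8 through its methylene carbon C10. On the product side we have ethane, `C[CH3:10]`, and the cumulated fragment `[H]/[N:1]=[C:6](\C)[CH:4]=[C:8]=[NH:5]`. So N1-H1 breaks, C10-H1 forms, and C10-C8 breaks. N5 stands outside the ring.

Now the reasoning toward the numbers. The forecaster reasoned that cleaving a carbon-carbon single bond to expel a saturated alkane should be costly. It thought that the cumulated product would give back too little to compensate, so the barrier was expected to stay costly. The forecaster argued that a hydrogen on nitrogen should be easier to hand over than one on carbon, and that the conjugated backbone could spread any developing charge separation, which should take something off the barrier. For the geometry, the forecaster reasoned that the step should cost energy overall and that the heavy-atom cleavage would be the main event. The forecaster concluded that the transition state should be late, with C10-C8 expected to be stretched beyond a normal single bond. It pictured H1 on its way to C10, and the new bond was expected to be still longer than its final length.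

We turn to the optimised structures, starting with the carbon-carbon bond. We begin from C10-C8 at 1.52 Å at the reactant end of the path. The saddle point has C10-C8 at 2.38 Å at the transition state. For this distance, the forecast of 2.15 Å for C10-C8 was 0.23 Å too short. Next the hydrogen in flight: it leaves from N1-H1 at 1.01 Å at the reactant end of the path, and at the saddle point we find N1-H1 at 1.25 Å at the transition state and C10-H1 at 1.45 Å. The forecast of 1.45 Å for C10-H1 was exactly right, which counts as a hit.

How far have the bonds come? A word on bookkeeping: charges are IAO charges and bond orders are Wiberg bond orders in the IAO basis, at B3LYP-D3(BJ)/def2-SVP. In the calculation, C10-C8 has covered 71% of the way to its product bond order at the transition state, while N1-H1 has covered 46% of the way to its product bond order and C10-H1 has covered 40% of the way to its product bond order. Over the set, the three forming and breaking bonds have made 52% of their change in bond order on average. As to the position of the saddle point, the blind forecast that the transition state would be late does not hold: this is a central transition state.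

That leaves the height of the climb. Our convention: unless something else is named, an energy here is an electronic energy at ωB97M-V/def2-TZVP on geometries from B3LYP-D3(BJ)/def2-SVP in the gas phase, and a barrier is counted from the minimum at the reactant end of the path. The calculation gives a barrier in electronic energy above the minimum at the reactant end of the path at ωB97M-V/def2-TZVP//B3LYP-D3(BJ)/def2-SVP in the gas phase that comes to 71.6 kcal/mol. On that number, the blind forecast of 52.0 kcal/mol for the barrier in electronic energy above the minimum at the reactant end of the path at ωB97M-V/def2-TZVP//B3LYP-D3(BJ)/def2-SVP in the gas phase was 19.6 kcal/mol too low.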